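The step is drawn as `Fc1cccc([C:5]#[CH:1])c1.C1CO[BH:3]O1>>Fc1cccc(/[CH:5]=[CH:1]/[B:3]2OCCO2)c1`. On the left, C5 carries a benzene ring with a fluorine atom meta to the alkyne, and C1, the terminal alkyne carbon, carries one hydrogen. C1 and C5 are joined by a bond drawn triple. The other molecule is a five-membered ring of boron, two oxygens and two carbons. B3 stands between the two ring oxygens and carries H3, its one substituent outside the ring. On the right, B3 sits on C1 and the former H3 sits on C5. Two bonds form, C1-B3 and C5-H3, and B3-H3 breaks. C1-C5 is drawn double in the product. As drawn, from left to right, this step is a hydroboration of an alkyne by a free monomeric borane, boron and hydrogen adding to one side over four centres.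

How high is the saddle point of this step? Which kind of energy does a figure for it belong to, and where does the count start? Unless something else is named, barriers are counted from the separated molecules and given in electronic energy, in the gas phase, at ωB97M-V/def2-TZVP//B3LYP-D3(BJ)/def2-SVP. On that footing the step has a barrier that comes to 35.1 kcal/mol in electronic energy above the separated molecules at ωB97M-V/def2-TZVP//B3LYP-D3(BJ)/def2-SVP in the gas phase.

That is one figure for one saddle point, and the kinds of energy beside it can now be taken in turn. Zero-point energy comes in next, and the step then shows a barrier that comes to 34.9 kcal/mol in electronic energy with zero-point energy above the separated molecules at ωB97M-V/def2-TZVP//B3LYP-D3(BJ)/def2-SVP in the gas phase. Enthalpy gives a barrier that comes to 34.5 kcal/mol in enthalpy above the separated molecules at ωB97M-V/def2-TZVP//B3LYP-D3(BJ)/def2-SVP in the gas phase. The free energy of activation is the free energy of the saddle point minus that of the starting state, and transition-state theory places this difference in the exponent of the rate constant. The harmonic treatment of the vibrations yields a barrier that comes to 47.0 kcal/mol in free energy (harmonic, 1 atm) above the separated molecules at ωB97M-V/def2-TZVP//B3LYP-D3(BJ)/def2-SVP in the gas phase. Treating the low modes after Grimme, the calculation arrives at a barrier that comes to 47.8 kcal/mol in free energy (low modes after Grimme, 1 atm) above the separated molecules at ωB97M-V/def2-TZVP//B3LYP-D3(BJ)/def2-SVP in the gas phase. Changing the standard state gives a barrier that comes to 45.1 kcal/mol in free energy (harmonic, 1 M) above the separated molecules at ωB97M-V/def2-TZVP//B3LYP-D3(BJ)/def2-SVP in the gas phase. Its counterpart with the Grimme treatment is a barrier that comes to 45.9 kcal/mol in free energy (low modes after Grimme, 1 M) above the separated molecules at ωB97M-V/def2-TZVP//B3LYP-D3(BJ)/def2-SVP in the gas phase.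

All of these figures start from the separated molecules. What of the other zero? The two partners also form a complex, and the count can begin there. From that complex the step has a barrier that comes to 40.5 kcal/mol in electronic energy above the complex of the two partners at ωB97M-V/def2-TZVP//B3LYP-D3(BJ)/def2-SVP in the gas phase. The free-energy figure on the same zero is a barrier that comes to 41.3 kcal/mol in free energy (harmonic, 1 M) above the complex of the two partners at ωB97M-V/def2-TZVP//B3LYP-D3(BJ)/def2-SVP in the gas phase. The distance between the two zeros has a figure of its own. Counted from the complex of the two partners the barrier in electronic energy at B3LYP-D3(BJ)/def2-SVP in the gas phase is 7.5 kcal/mol higher than counted from the separated molecules. Keep basis-set superposition in mind: with a double-zeta basis, partners that sit close use each other's basis functions, so the complex and the saddle point both come out a few kcal/mol too low relative to the separated molecules.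

Where does the step lead? It ends in `Fc1cccc(/C=C/B2OCCO2)c1`. The path has a reaction energy of -46.7 kcal/mol in electronic energy between the minima at the two ends of the path at B3LYP-D3(BJ)/def2-SVP in the gas phase. The step shows a reaction energy of -45.0 kcal/mol in electronic energy between the minima at the two ends of the path at ωB97M-V/def2-TZVP//B3LYP-D3(BJ)/def2-SVP in the gas phase.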